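I start at the reactant end of the path, and I take the reaction as drawn: `C[Se@:2](=[O:7])[C:8](C)(C(CC#N)CC#N)[CH3:6]>>C[Se:2][OH:7].C[C:8](C(CC#N)CC#N)=[CH2:6]`. The step drawn here, read from left to right, is a selenoxide syn elimination. I read the left side atom by atom. Se2 carries a methyl group, O7 and C8. The link between selenium and oxygen is drawn double. C8 is bonded to Se2, to C6, to a methyl group and to a carbon with two arms that each end in a cyano group. C6 is a methyl carbon, and H6 is one of its hydrogens.

Now the right side. I see two molecules. In one, Se2 is bonded to O7, and the former H6 sits on O7. In the other, C8 and C6 are joined by a double bond, and the two cyano arms stay as drawn on the left.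

Next I list the changes. H6-O7 forms. H6-C6 breaks. C8-Se2 breaks. Se2-O7 drops to a single bond. C6-C8 rises to a double bond. At the transition state the reacting atoms form a ring of five atoms. I name them: H6, O7, Se2, C8 and C6.

I fix my terms now. The level is B3LYP-D3(BJ)/def2-SVP in the gas phase, the energies are given in electronic energy and a barrier is counted from the minimum at the reactant end of the path, unless something else is named. Charges are IAO charges and bond orders are Wiberg bond orders in the IAO basis.

I walk the path from here. I watch H6-O7, H6-C6 and C8-Se2. 1% into the stretch of the path in which the bonds change, the electronic energy at B3LYP-D3(BJ)/def2-SVP in the gas phase stands at 1.9 kcal/mol above the minimum at the reactant end of the path; H6-O7 is 1.97 Å long (bond order 0.06), H6-C6 is 1.11 Å long (0.89), C8-Se2 is 2.20 Å long (0.71).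

Where does the transition state lie? The transition state is reached at 51% of the stretch of the path in which the bonds change. How high is that point? The calculation gives a 12.5 kcal/mol barrier above the minimum at the reactant end of the path, in electronic energy at B3LYP-D3(BJ)/def2-SVP in the gas phase. Right beside it stands a 20.7 kcal/mol barrier above the minimum at the reactant end of the path, in electronic energy at ωB97M-V/def2-TZVP//B3LYP-D3(BJ)/def2-SVP in the gas phase.

How far have the bond changes come there? Judged by how far the bond changes have come at the transition state, 46% on average (under 40% early, over 60% late), the transition state is central; the per cent of the stretch says where it lies on the way, which is another measure.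

Do H6-C6 and H6-O7 change together, or one after the other? Along the path H6-C6 and H6-O7 change together. And C8-Se2, at what point of the stretch is it half changed? C8-Se2 is half changed at 52% of the stretch of the path in which the bonds change. Along the path the bonds change in one stage.

I go on along the stretch and read H6-O7, H6-C6 and C8-Se2 again. 97% into the stretch of the path in which the bonds change, the electronic energy at B3LYP-D3(BJ)/def2-SVP in the gas phase stands at 3.3 kcal/mol below the minimum at the reactant end of the path; H6-O7 is 0.98 Å long (bond order 0.81), H6-C6 is 1.96 Å long (0.06), C8-Se2 is 2.99 Å long (0.06). At 97% of that stretch the path is not yet at its end: the energy there lies 5.3 kcal/mol above the minimum at the product end of the path. The step has a reaction energy that comes to -8.6 kcal/mol between the minima at the two ends of the path, in electronic energy at B3LYP-D3(BJ)/def2-SVP in the gas phase.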